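Let us begin with what the four paths share. You start every time from the same two molecules, `CC[C:5](C)=[N+:6]=[N-:3]` and `O=C(C(F)(F)F)[CH:2]=[CH2:4]`. Look at the one with the nitrogens: C5 carries an ethyl and a methyl group and is double-bonded to N6, which has a positive formal charge, and N3 at the end of the chain has a negative one. Now look at the other molecule: C2 carries a carbonyl group with a trifluoromethyl group on it, and C4 is the methylene end of the carbon-carbon double bond.

What happens to these atoms on every path? Two new bonds form and a ring closes from C5, N6, N3, C2 and C4. C5-N6 drops to a single bond, and C2-C4 drops to a single bond as well. At each transition state the reacting atoms form a ring of five atoms, and the carbonyl group is s-cis to the C2-C4 double bond.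

Where, then, is the fork? In two places. The first is the pairing of the ends. Path 1 runs `CC[C:5](C)=[N+:6]=[N-:3].O=C(C(F)(F)F)[CH:2]=[CH2:4]>>CC[C@:5]1(C)[N:6]=[N:3][C@H:2](C(=O)C(F)(F)F)[CH2:4]1`, and on it and on path 2, C5-C4 and N3-C2 form. Path 3 runs `CC[C:5](C)=[N+:6]=[N-:3].O=C(C(F)(F)F)[CH:2]=[CH2:4]>>CC[C@@:5]1(C)[N:6]=[N:3][CH2:4][C@@H:2]1C(=O)C(F)(F)F`, and on it and on path 4, C5-C2 and N3-C4 form. You can see the difference in the ring: on paths 1 and 2 the carbon with the carbonyl group, C2, ends up bonded to N3, and on paths 3 and 4 it ends up bonded to C5. The second place is the configuration at C5, which becomes a ring carbon with four different groups. Path 1 gives `CC[C@@:5]1(C)[CH2:4][C@@H:2](C(=O)C(F)(F)F)[N:3]=[N:6]1` and path 2 gives `CC[C@:5]1(C)[CH2:4][C@@H:2](C(=O)C(F)(F)F)[N:3]=[N:6]1`: the same bonds, the other configuration at C5. Path 3 gives `CC[C@@:5]1(C)[N:6]=[N:3][CH2:4][C@@H:2]1C(=O)C(F)(F)F` and path 4 gives `CC[C@:5]1(C)[N:6]=[N:3][CH2:4][C@@H:2]1C(=O)C(F)(F)F`, and these two differ at C5 in the same way.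

What is open, then? How far has each new bond come at its transition state, how high is each barrier, and which of the two choices, the pairing of the ends or the configuration at C5, goes with the gaps between the barriers?

Take the transition states one at a time. By bond order is meant the Wiberg bond order in the IAO basis, at B3LYP-D3(BJ)/def2-SVP. Which of the two new bonds has come further on path 1? C5-C4 has made 37% of its change in bond order at the transition state of path 1, and N3-C2 has made 15% of its change in bond order. In short form, at the transition state of path 1, C5-C4 is further along than N3-C2. Turn to path 3, with the other pairing: C5-C2 has made 26% of its change in bond order at the transition state of path 3, and N3-C4 has made 42% of its change in bond order. Path 4 has the pairing of path 3 and the other configuration at C5: C5-C2 has made 26% of its change in bond order at the transition state of path 4, and N3-C4 has made 42% of its change in bond order. Now path 2: C5-C4 has made 37% of its change in bond order at the transition state of path 2, and N3-C2 has made 15% of its change in bond order. Here too, at the transition state of path 2, C5-C4 is further along than N3-C2. And where do these saddle points stand along the way? The transition state is early in all four paths.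

Now to the energies. Unless something else is named, an energy here is an electronic energy at ωB97M-V/def2-TZVP on geometries from B3LYP-D3(BJ)/def2-SVP in the gas phase, and a barrier is counted from the separated molecules. How high, then, is each barrier? In rising order of the barrier in electronic energy above the separated molecules at ωB97M-V/def2-TZVP//B3LYP-D3(BJ)/def2-SVP in the gas phase: path 1, -1.1 kcal/mol, and path 2, -0.6 kcal/mol, about the same; path 4, 2.8 kcal/mol, and path 3, 3.0 kcal/mol, about the same. Across the series you have a range of 4.1 kcal/mol between the lowest and the highest value of the barrier in electronic energy above the separated molecules at ωB97M-V/def2-TZVP//B3LYP-D3(BJ)/def2-SVP in the gas phase in the series. Take the two paths that share the pairing of path 1: the barrier in electronic energy above the separated molecules at ωB97M-V/def2-TZVP//B3LYP-D3(BJ)/def2-SVP in the gas phase of path 1 and that of path 2 lie 0.5 kcal/mol apart, which counts as about the same. Path 1 and path 2 lie too close to name a winner. Set path 1 next to the paths of the other pairing: the barrier in electronic energy above the separated molecules at ωB97M-V/def2-TZVP//B3LYP-D3(BJ)/def2-SVP in the gas phase of path 1 lies 4.1 kcal/mol below that of path 3, and the barrier in electronic energy above the separated molecules at ωB97M-V/def2-TZVP//B3LYP-D3(BJ)/def2-SVP in the gas phase of path 1 lies 3.9 kcal/mol below that of path 4. Now the reaction energies, from one side of the arrow to the other. In rising order of the reaction energy in electronic energy between the separate, relaxed molecules of the two sides at ωB97M-V/def2-TZVP//B3LYP-D3(BJ)/def2-SVP in the gas phase: path 3, -42.4 kcal/mol; path 4, -41.3 kcal/mol, and path 1, -40.9 kcal/mol, and path 2, -40.5 kcal/mol, about the same.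

What sets the transition states apart? How evenly do the two new bonds grow at each of them? In rising order of the synchronicity at the transition state: path 1, 0.57, and path 2, 0.59, about the same; path 3, 0.77, and path 4, 0.77, about the same. And what is the average over the two new bonds? On the paths that join C5 to C4, the two forming bonds have made 26% of their change in bond order on average at the transition state of path 1, and the two forming bonds have made 26% of their change in bond order on average at the transition state of path 2. On the paths that join C5 to C2, the two forming bonds have made 34% of their change in bond order on average at the transition state of path 3, and the two forming bonds have made 34% of their change in bond order on average at the transition state of path 4. Does the mean share of the change in bond order at the transition state go along with the barrier here?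

Among the four paths, in every pair that differs in both, the lower barrier in electronic energy above the separated molecules at ωB97M-V/def2-TZVP//B3LYP-D3(BJ)/def2-SVP in the gas phase goes with the smaller mean share of their change in bond order that the two forming bonds have made at the transition state.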